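I start with the frontier orbital energies of the two molecules in `N#C[C:7]#[N+:3][O-:1].C[C:5](C)=[N:8]C1CC1>>C[C:5]1(C)[O:1][N:3]=[C:7](C#N)[N:8]1C1CC1`. Partner A is `N#C[C:7]#[N+:3][O-:1]`, which bears O1, N3 and C7, and partner B is `C[C:5](C)=[N:8]C1CC1`, which bears C5 and N8. Partner A has the HOMO of partner A at -8.4 eV at B3LYP-D3(BJ)/def2-SVP and the LUMO of partner A at -2.3 eV at B3LYP-D3(BJ)/def2-SVP. Partner B has the HOMO of partner B at -6.5 eV at B3LYP-D3(BJ)/def2-SVP and the LUMO of partner B at 0.1 eV at B3LYP-D3(BJ)/def2-SVP. Across the pair, the gap from the HOMO of partner A to the LUMO of partner B at B3LYP-D3(BJ)/def2-SVP, 8.5 eV, is larger than the gap from the HOMO of partner B to the LUMO of partner A at B3LYP-D3(BJ)/def2-SVP, 4.2 eV.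

As drawn, from left to right, this step is a 1,3-dipolar cycloaddition of a nitrile oxide to an imine.

Now the drawing. C7 carries the cyano group and is joined to N3, which carries O1. C5 carries two methyl groups and is double-bonded to N8, which carries the cyclopropyl ring. Two bonds form, C7-N8 and O1-C5, and a five-membered ring closes. N8 ends up between C5 and C7 in that ring, and N3 between O1 and C7. N8-C5 drops to a single bond. C7 and N3 are joined by a triple bond in partner A and by a double bond in the product. The drawing leaves three things open: how far each new bond has come at the saddle point, which partner gives electrons, and what bending each partner costs.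

How long are the new bonds at the saddle point? The optimised structure, with a single imaginary frequency of 357i cm-1, has 2.02 Å for C7-N8 and 2.81 Å for O1-C5 at the transition state. For comparison, the closed ring has C7-N8 measuring 1.39 Å at the product end of the path and O1-C5 measuring 1.46 Å.

Which of the two has come further? By bond order is meant the Wiberg bond order in the IAO basis, by charge the IAO charge, at B3LYP-D3(BJ)/def2-SVP. At the transition state, C7-N8 is further along than O1-C5, because the bond order of O1-C5 at the transition state, 0.07, is smaller than that of C7-N8, 0.33. C7-N8 has made 29% of its change in bond order at the transition state, and O1-C5 has made 8% of its change in bond order. Where does this place the saddle point on the path? The saddle point is early.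

Which partner gives electrons? Partner B has given up 0.24 e of charge at the transition state, and partner A has taken up 0.24 e of charge at the transition state.

Now the energy. The level is ωB97M-V/def2-TZVP//B3LYP-D3(BJ)/def2-SVP in the gas phase, the energies are given in electronic energy and a barrier is counted from the separated molecules, unless something else is named. What does it cost to bend each partner into shape? The electronic distortion energy of partner B at B3LYP-D3(BJ)/def2-SVP in the gas phase, 2.8 kcal/mol, is smaller than that of partner A, 19.2 kcal/mol. The 19.2 kcal/mol of electronic energy to distort partner A, the 2.8 kcal/mol of electronic energy to distort partner B and the electronic interaction energy of -16.9 kcal/mol between them add up to the barrier of 5.1 kcal/mol in electronic energy above the separated molecules at B3LYP-D3(BJ)/def2-SVP in the gas phase.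

How high is the climb? The step has a barrier of 7.6 kcal/mol above the separated molecules, in electronic energy at ωB97M-V/def2-TZVP//B3LYP-D3(BJ)/def2-SVP in the gas phase. Where does the step end? It closes with a reaction energy that comes to -49.6 kcal/mol between the separate, relaxed molecules of the two sides, in electronic energy at ωB97M-V/def2-TZVP//B3LYP-D3(BJ)/def2-SVP in the gas phase.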